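How high is the barrier of this step, and from where should I count it?

Begin with the drawing, `C[N-:5][N+:6]#[C:8]C(F)(F)F.CC(C)(C)[CH:7]=[CH2:4]>>CC(C)(C)[C@@H:7]1[N:5](C)[N:6]=[C:8](C(F)(F)F)[CH2:4]1`, and look at the groups on the reacting atoms. In the left partner, C8 carries a trifluoromethyl group and N5 carries a methyl group. In the alkene, C7 carries a tert-butyl group, while C4 is a bare methylene end. Two bonds form, C8-C4 and N5-C7. The C4-C7 bond drops to a single bond, and the N6-C8 triple bond drops to a double bond. The product holds a five-membered ring.

As drawn, from left to right, this step is a 1,3-dipolar cycloaddition of a nitrile imine to an alkene.

From the structures alone, one would expect a reactive dipole with an empty orbital lowered by the trifluoromethyl group. The forecaster reasoned that the alkyl-substituted alkene should interact favourably with that orbital. The forecaster argued that the unconjugated alkene and the tert-butyl group on C7 would push the barrier upward. The forecaster concluded that new sigma bonds would replace pi bonds of a charge-separated dipole. The step should then be exothermic.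

Now for the numbers, and here is the convention: unless the sentence names something else, read every energy as electronic energy at ωB97M-V/def2-TZVP on geometries from B3LYP-D3(BJ)/def2-SVP in the gas phase and every barrier as measured from the separated molecules. The calculation arrives at a 5.9 kcal/mol barrier in electronic energy above the separated molecules at ωB97M-V/def2-TZVP//B3LYP-D3(BJ)/def2-SVP in the gas phase. The blind forecast of 14.0 kcal/mol for the barrier in electronic energy above the separated molecules at ωB97M-V/def2-TZVP//B3LYP-D3(BJ)/def2-SVP in the gas phase came out 8.1 kcal/mol too high.

That is only one way of quoting the same saddle point, so let us walk through the kinds of energy. With zero-point energy included, the saddle point stands at a 6.6 kcal/mol barrier in electronic energy with zero-point energy above the separated molecules at ωB97M-V/def2-TZVP//B3LYP-D3(BJ)/def2-SVP in the gas phase. The enthalpy of activation is the heat content of the saddle point minus that of the starting molecules, with zero-point and thermal energy added to the electronic energy. For that quantity, the computed value is a 6.3 kcal/mol barrier in enthalpy above the separated molecules at ωB97M-V/def2-TZVP//B3LYP-D3(BJ)/def2-SVP in the gas phase. Moving on to free energy, you meet a 20.5 kcal/mol barrier in free energy (harmonic, 1 atm) above the separated molecules at ωB97M-V/def2-TZVP//B3LYP-D3(BJ)/def2-SVP in the gas phase. Grimme's treatment of the low modes gives a 20.8 kcal/mol barrier in free energy (low modes after Grimme, 1 atm) above the separated molecules at ωB97M-V/def2-TZVP//B3LYP-D3(BJ)/def2-SVP in the gas phase. Changing the standard state as well brings an 18.9 kcal/mol barrier in free energy (low modes after Grimme, 1 M) above the separated molecules at ωB97M-V/def2-TZVP//B3LYP-D3(BJ)/def2-SVP in the gas phase.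

Next, consider the starting point. The two partners can meet in a complex at the reactant end of the path, and the count can begin there. From that zero, the calculation has a 9.3 kcal/mol barrier in electronic energy above the complex of the two partners at ωB97M-V/def2-TZVP//B3LYP-D3(BJ)/def2-SVP in the gas phase. The same zero, with the last kind of free energy, yields an 11.0 kcal/mol barrier in free energy (low modes after Grimme, 1 M) above the complex of the two partners at ωB97M-V/def2-TZVP//B3LYP-D3(BJ)/def2-SVP in the gas phase.

Finally, look at where the step leads.

The path has a reaction energy that comes to -71.5 kcal/mol in electronic energy between the minima at the two ends of the path at ωB97M-V/def2-TZVP//B3LYP-D3(BJ)/def2-SVP in the gas phase.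

The two sides show a reaction energy that comes to -74.9 kcal/mol in electronic energy between the separate, relaxed molecules of the two sides at ωB97M-V/def2-TZVP//B3LYP-D3(BJ)/def2-SVP in the gas phase.

The path also carries a reaction energy that comes to -64.5 kcal/mol in electronic energy between the minima at the two ends of the path at B3LYP-D3(BJ)/def2-SVP in the gas phase.

For the overall energy change, the blind forecast of -48.0 kcal/mol for the reaction energy in electronic energy between the separate, relaxed molecules of the two sides at ωB97M-V/def2-TZVP//B3LYP-D3(BJ)/def2-SVP in the gas phase came out 26.9 kcal/mol too high.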